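Begin with the groups beside the bond that turns. Here is `[c:8]1([c:7](cc(c[c:3]1[F:4])Br)F)-[c:2]1[c:6](c(C)nc([c:5]1C#N)OC)[C:1](OC)=O`, molecule A, where C2-C8 joins a pyridine ring to a benzene ring. Next to the axis of molecule A, C6 bears an acyl carbon, C5 bears a cyano group, C7 bears a fluorine and C3 bears a fluorine. Far from the axis, you find bromine across the benzene ring from C8, while the pyridine nitrogen lies across its ring from C2, flanked by a methoxy group and a methyl group. C1 belongs to a methyl ester.

Now take `[c:16]1([c:13]([c:15]([F:12])cc(c1)F)-[c:9]1[c:11](Cl)nc2ncnn2[c:14]1[NH:10]c1ccccc1)F`, molecule B, where C13-C9 joins a fluorinated benzene ring to a pyrimidine ring fused to a triazole ring. Next to the axis of molecule B, C11 bears a chlorine, C14 bears a nitrogen substituent, C15 bears a fluorine and C16 bears a fluorine. That nitrogen carries H10 and a phenyl ring.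

Last comes `c1cc[c:20](F)[c:21](-[c:22]2[c:23]([C:17](=O)N3CCN(c4nc5c(cc4[N+](=O)[O-])c(=O)c(cn5C4CC4)C(=O)O)CC3)c(OC)o[n:18]2)[c:19]1[F:24]`, molecule C, where C21-C22 joins a fluorinated benzene ring to an isoxazole ring with a methoxy group on the carbon beside the ring oxygen. Of the four atoms beside the axis of molecule C, C20 bears a fluorine, C19 bears a fluorine, N18 is bare and C23 bears an acyl carbon. C17 is an amide carbon on a piperazine ring, and that ring leads on to a fused pair of rings with a nitro group, a ketone, a carboxylic acid and a cyclopropyl group. The molecules differ in more than the groups next to the axis.

What motion do all three share? In each the step is a biaryl-type turn through the plane. Where do the numbers come from? The source of the energies and geometries is OrbMol v2 (a neural network potential).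

Trace it yourself: hold the pyridine ring still and swing its partner about C2-C8. Which neighbours meet? In the flat form of molecule A C6 lines up with C3, and C5 with C7. The angle between the two ring planes of molecule A moves from about 65° through 3° at the top to about 60°. Where C6 of molecule A passes C3, C1···F4 closes to 2.32 Å at the top. C1-C6 of molecule A turns as well on the way.

Do the same about C13-C9, with the fused rings held still. Going through the plane brings C15 of molecule B past C14 and C16 past C11. The angle between the two ring planes of molecule B moves from about 70° through 8° at the top to about 70°. On the edge where C15 of molecule B faces C14, the closest contact at the top is F12···H10 at 2.03 Å.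

Finish about C21-C22, with the isoxazole ring held still. At the top C19 of molecule C faces N18 and C20 faces C23. The angle between the two ring planes of molecule C is about 50° at the outset, 5° at the top and about 55° at the finish. Where C19 of molecule C passes N18, F24···N18 closes to 2.55 Å at the top. The group joined through C23-C17 of molecule C turns as well.

The potential mimics ωB97M-V/def2-TZVPD. How do the barriers rank? Gas-phase electronic energy is meant, measured from the starting form. You meet a saddle point 30.1 kcal/mol above the start for molecule A and a saddle point 36.7 kcal/mol above the start for molecule B. The third path takes a climb of 8.1 kcal/mol to the saddle point for molecule C. A single starting conformer stands behind each barrier. End minus start of molecule A is 0.4 kcal/mol, too little to call one the lower. The end of molecule B lies at 0.1 kcal/mol against the start, which counts as level. The step of molecule C ends 1.0 kcal/mol above its start. Each molecule has one located saddle point here, and more may exist. Now set the three in a row. Ranked by rising barrier: molecule C, molecule A, molecule B.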